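What number should I quote as the barrier of this step?

Let's start from the drawing: `CC(=O)[C@@:3]1([O:7][C:9](C)=[O:6])CCCC[CH2:1]1>>C[C:9]([OH:6])=[O:7].CC(=O)[C:3]1=[CH:1]CCCC1`. C3 and C1 are neighbours in a ring of six carbons. C3 carries the acetyl group and also O7, which links it to C9 of the acetate group. C9 bears O6 as its carbonyl oxygen, and C1 carries H1.

As drawn, from left to right, this step is an ester pyrolysis (syn elimination of an acid from a carboxylic or carbonic ester).

Reading the two sides against each other, you can see that H1-O6 forms while H1-C1 and C3-O7 break. C1-C3 rises to a double bond, O7-C9 rises to a double bond, and C9-O6 drops to a single bond. At the transition state the reacting atoms form a ring of six atoms.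

Now, what might one foresee from this alone? The forecaster reasoned that two strong sigma bonds would break in one step with only partial compensation at the transition state. It thought the fully substituted C3 and conjugation with the acetyl group should trim that cost. The forecaster reasoned that a carbon-oxygen single bond and a carbon-hydrogen bond would be traded for an oxygen-hydrogen bond and a pi bond. It expected the products to lie above the ester in electronic energy.

Before any number, we need a convention: what follows is electronic energy at ωB97M-V/def2-TZVP on geometries from B3LYP-D3(BJ)/def2-SVP in the gas phase wherever nothing else is named, with each barrier counted from the reactant at its lowest located minimum. On that footing, the step needs a 50.2 kcal/mol barrier in electronic energy above the reactant at its lowest located minimum at ωB97M-V/def2-TZVP//B3LYP-D3(BJ)/def2-SVP in the gas phase.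

The blind forecast of 39.0 kcal/mol for the barrier in electronic energy above the reactant at its lowest located minimum at ωB97M-V/def2-TZVP//B3LYP-D3(BJ)/def2-SVP in the gas phase was 11.2 kcal/mol too low.

That is your first candidate, and there are others for the same saddle point. With zero-point energy, the step shows a 45.9 kcal/mol barrier in electronic energy with zero-point energy above the reactant at its lowest located minimum at ωB97M-V/def2-TZVP//B3LYP-D3(BJ)/def2-SVP in the gas phase. Enthalpy brings a 46.0 kcal/mol barrier in enthalpy above the reactant at its lowest located minimum at ωB97M-V/def2-TZVP//B3LYP-D3(BJ)/def2-SVP in the gas phase.

The free energy of activation is the difference in free energy between the saddle point and the reactant, the quantity a rate is read from. With the low modes handled separately and the molar standard state, the step shows a 45.7 kcal/mol barrier in free energy (low modes after Grimme, 1 M) above the reactant at its lowest located minimum at ωB97M-V/def2-TZVP//B3LYP-D3(BJ)/def2-SVP in the gas phase.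

Next, keep the geometries and change the method: with the saddle point and the minima on both sides kept as optimised at B3LYP-D3(BJ)/def2-SVP, the barrier in electronic energy above the reactant at its lowest located minimum in the gas phase comes to 44.1 kcal/mol at B3LYP-D3(BJ)/def2-SVP, 46.2 kcal/mol at B3LYP-D3(BJ)/6-31G(d), 56.6 kcal/mol at M06-2X/6-31G(d), 46.9 kcal/mol at PBE0-D3(BJ)/def2-SVP and 50.2 kcal/mol at ωB97M-V/def2-TZVP.

Continuum solvents come last. For acetonitrile, going from the gas phase to the SMD (solvation model based on density) continuum model of acetonitrile at B3LYP-D3(BJ)/def2-SVP, in electronic energy, moves the barrier, counted from the reactant at its lowest located minimum, by 0.3 kcal/mol, which counts as about the same. For toluene, going from the gas phase to the SMD (solvation model based on density) continuum model of toluene at B3LYP-D3(BJ)/def2-SVP, in electronic energy, moves the barrier, counted from the reactant at its lowest located minimum, by 0.2 kcal/mol, which counts as about the same.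

And where does the step lead? The path ends with a reaction energy of 5.2 kcal/mol in electronic energy between the minima at the two ends of the path at ωB97M-V/def2-TZVP//B3LYP-D3(BJ)/def2-SVP in the gas phase. Last comes a reaction energy of 13.5 kcal/mol in electronic energy between the separate, relaxed molecules of the two sides at ωB97M-V/def2-TZVP//B3LYP-D3(BJ)/def2-SVP in the gas phase.

The blind forecast of 10.0 kcal/mol for the reaction energy in electronic energy between the separate, relaxed molecules of the two sides at ωB97M-V/def2-TZVP//B3LYP-D3(BJ)/def2-SVP in the gas phase was 3.5 kcal/mol too low.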